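How do I read this step from its structures, and what do I allow for on its barrier?

Take the drawing and look at what sits on the reacting atoms: `Fc1cccc(-c2cc[n:6]cc2)c1.[CH2:7]1[O:4][O:5]1>>Fc1cccc(-c2cc[n+:6]([O-:4])cc2)c1.[CH2:7]=[O:5]`. As drawn, from left to right, this step is an oxidation of a pyridine at nitrogen to its N-oxide by a dioxirane.

The nitrogen N6 belongs to a six-membered pyridine ring. It carries no substituent and has a lone pair, and each of its two ring neighbours is a carbon bearing one hydrogen. The ring carbon opposite N6 carries a phenyl ring, and that phenyl ring has a fluorine meta to the bond between the two rings. The second molecule is a three-membered ring of one carbon and two oxygens. Its carbon, C7, bears two hydrogens, and O4 and O5 are each bonded to C7 and to one another.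

O4 is the oxygen that changes partners. N6-O4 forms, while O4-O5 breaks and O4-C7 breaks. The remaining bond of the old ring, O5-C7, rises to a double bond. What is new in the products is the bond from nitrogen to oxygen: N6 now bears a positive formal charge, and O4, bonded to N6 alone, bears a negative one. C7 and O5 leave as formaldehyde.

Gas phase, electronic energies, barriers from the separated molecules; the geometries come from B3LYP-D3(BJ)/def2-SVP. This step's barrier reads 10.1 kcal/mol at B3LYP-D3(BJ)/def2-SVP and 10.3 kcal/mol at B3LYP-D3(BJ)/def2-TZVP, a move by +0.2 kcal/mol. In its class, 33 steps computed alike, the same change comes to +0.9 kcal/mol in the median and to between +0.2 kcal/mol and +2.2 kcal/mol in eight of ten: this step lies at the lower edge of that span. The class's median move, +0.9 kcal/mol, is smaller than the allowance, so it is the allowance that counts; on a next step computed alike the B3LYP-D3(BJ)/def2-SVP barrier and the class's median together estimate the barrier that B3LYP-D3(BJ)/def2-TZVP would give, allowance 1.3 kcal/mol: in eight of ten cases or more a counted step stayed within the allowance. Left as it stands, this step's 10.1 kcal/mol at B3LYP-D3(BJ)/def2-SVP lies 0.2 kcal/mol from its barrier at B3LYP-D3(BJ)/def2-TZVP; the median puts the sum at 11.0 kcal/mol, a distance of 0.7 kcal/mol: within the allowance; on this step the median added makes the miss larger, not smaller. The 33 steps counted do not include this step.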